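Bonds to account for in `CC(=O)N(C)[C:2](=[CH2:5])[N-:8][N+:1]#[C:3]c1ccccc1>>CC(=O)N(C)[C:2]1=[N:8][N:1]=[C:3](c2ccccc2)[CH2:5]1`: C3-C5, N8-C2, C3-N1 and C2-C5. As drawn, from left to right, this step is a 1,5-electrocyclisation of an N-vinyl nitrile imine.

Of those four, only C3-C5 is a new connection; the other three link atoms already bonded in `[CH2:5]=[C:2]([N-:8][N+:1]#[C:3]c1ccccc1)N(C)C(C)=O` and change in order alone. The reactant is an open chain, and five of its atoms carry the change: C5, C2, N8, N1 and C3. C5 is a methylene end, bearing two hydrogens and double-bonded to C2. C2 has no hydrogen: its other two neighbours are N8 and an amide nitrogen. That amide nitrogen carries a methyl group and an acetyl group, and it stands outside the reacting chain. N8 is drawn with a formal negative charge and is singly bonded to N1, which is drawn with a formal positive charge. N1 is triply bonded to C3, and C3 carries an unsubstituted phenyl ring as its one other neighbour. So the two ends of the chain are C5, a methylene carbon, and C3, a carbon bearing the phenyl ring.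

C3-C5 forms between those ends and closes a five-membered ring. N8-C2 rises to a double bond, C2-C5 drops to a single bond, and C3-N1 goes from triple to double. In the product `CC(=O)N(C)[C:2]1=[N:8][N:1]=[C:3](c2ccccc2)[CH2:5]1`, the formal charges are gone, C5 is a ring methylene between C2 and C3, and C2 and C3 keep the amide nitrogen and the phenyl ring.

Both barriers are electronic energies in the gas phase, counted from the reactant at its lowest located minimum, on geometries from B3LYP-D3(BJ)/def2-SVP. The barrier of this step: 16.9 kcal/mol at B3LYP-D3(BJ)/def2-SVP; 13.6 kcal/mol at ωB97M-V/def2-TZVP; the move, -3.3 kcal/mol. Of its class 52 steps are computed alike: for them that move has a median of -3.2 kcal/mol, and eight of ten lie between -4.3 kcal/mol and -2.9 kcal/mol: this step lies inside that span. Add the class's median to a barrier at B3LYP-D3(BJ)/def2-SVP: in eight of ten or more of these steps the sum lay within 1.1 kcal/mol of the barrier at ωB97M-V/def2-TZVP; on a next step of the class allow for as much. On this step itself 16.9 kcal/mol with the median added gives 13.7 kcal/mol, 0.1 kcal/mol from the 13.6 kcal/mol at ωB97M-V/def2-TZVP: within that allowance; without the median added the miss is 3.3 kcal/mol; this step is itself among the 52 steps counted.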